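At the reactant end of the path stand the two partners, `CC/[N:8]=[N+:3](/C)[O-:2]` and `CC(=O)[C:7]#[CH:1]`, with every bond as drawn. One partner has N8 carrying an ethyl group and double-bonded to N3; N3 carries a methyl group and O2, with a formal positive charge on N3 and a formal negative charge on O2. The other partner has a triple bond joining C1 and C7: C1 is the terminal carbon with its hydrogen, and C7 carries the acetyl group. O2 and N8 are the two ends of the three-atom chain O2, N3, N8, and C1 and C7 are the two ends of the triple bond.

The product, `CC[N:8]1[N:3](C)[O:2][C:7](C(C)=O)=[CH:1]1`, is a ring of five atoms, running N8, N3, O2, C7, C1 and closing back to N8. Two bonds form: N8-C1 is one new bond and O2-C7 is the other. N8-N3 drops to a single bond, and C1-C7 goes from a triple to a double bond in the drawing. The formal charges on N3 and O2 are gone from the drawn product. The ethyl group stays on N8, the methyl group on N3 and the acetyl group on C7.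

Three questions are open. Where along the path does the transition state lie? How high is the barrier? And do N8-C1 and O2-C7 change together or one after the other?

Two conventions apply along the way. By bond order is meant the Wiberg bond order in the IAO basis. Unless something else is named, an energy here is an electronic energy at B3LYP-D3(BJ)/def2-SVP in the gas phase, and a barrier is counted from the complex of the two partners.

The atoms to watch are N8 and C1 on one side, O2 and C7 on the other. Near the reactant end, the distances between these pairs are what there is to look at: at 4% of the stretch of the path in which the bonds change the electronic energy at B3LYP-D3(BJ)/def2-SVP in the gas phase is 12.6 kcal/mol above the complex of the two partners, with N8-C1 at 2.41 Å (bond order 0.08), O2-C7 at 2.53 Å (0.05).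

The saddle point of the energy profile is the next place to look. The transition state comes at 41% of the stretch of the path in which the bonds change, and judged by how far the bond changes have come, the transition state is early. The climb to this saddle point comes out as a 26.4 kcal/mol barrier in electronic energy above the complex of the two partners at B3LYP-D3(BJ)/def2-SVP in the gas phase. Beside it stands a 29.7 kcal/mol barrier in electronic energy above the complex of the two partners at ωB97M-V/def2-TZVP//B3LYP-D3(BJ)/def2-SVP in the gas phase.

Beyond the saddle point, the same two pairs of atoms are the ones to read, now on the product side: at 74% of the stretch of the path in which the bonds change the electronic energy at B3LYP-D3(BJ)/def2-SVP in the gas phase is 8.5 kcal/mol above the complex of the two partners, with N8-C1 at 1.51 Å (bond order 0.94), O2-C7 at 1.81 Å (0.70).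

The two new bonds can now be set side by side. N8-C1 is half changed at 43% of the stretch of the path in which the bonds change, and O2-C7 is half changed at 59% of that stretch. On the sequence of the two new bonds, along the path O2-C7 lags behind N8-C1.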